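`O=c1oc2ccccc2n1[C@H]1C[C:2](=[O:6])[C@@H]2OC[C@H]1O2.[FeH2:4]<-1<-2(<-[NH:3](CC[P:1]2(C(C)C)C(C)C)CC[P:7]1(C(C)C)C(C)C)<-[C-]#[O+]`

Both sides of the step keep the pincer on Fe4 through P1, N3 and P7, keep H4a and the carbon monoxide on the metal, and keep the benzoxazolone on its bicyclic acetal frame: `O=c1oc2ccccc2n1[C@H]1C[C:2](=[O:6])[C@@H]2OC[C@H]1O2.[FeH2:4]<-1<-2(<-[NH:3](CC[P:1]2(C(C)C)C(C)C)CC[P:7]1(C(C)C)C(C)C)<-[C-]#[O+]>>[FeH+:4]<-1<-2(<-[C-]#[O+])<-[P:1](CC[NH:3]2CC[P:7]1(C(C)C)C(C)C)(C(C)C)C(C)C.O=c1oc2ccccc2n1[C@H]1C[C@@H:2]([O-:6])[C@@H]2OC[C@H]1O2`. The step is the shift of a hydride from a pincer complex of iron to a carbonyl group, as far as the ion pair. By the drawing, C2-H4b forms, and Fe4-H4b breaks. The source of energies and coordinates is the neural network potential OrbMol v2. At the start Fe4 bears carbon monoxide and an amine pincer with two diisopropylphosphino arms, with H4a and H4b as its hydrides. The two drawn molecules make up a single complex at the start.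

The forecaster was given the drawing, the kind of step, the method and a note on the starting form, but no number. The forecaster took the iron centre as the key feature: H4a and H4b sat opposite each other, each with a very strong donor across the metal, which left H4b loosely held and strongly hydridic. The carbon monoxide, opposite N3, withdrew some density, but the electron-rich phosphine arms made up for this, and H4a and the pincer were thought able to support the cationic iron once H4b had left, with the nearby oxygen partly filling the vacant site. The forecaster judged C2 more electrophilic than a plain ketone, as part of a strained bicycle beside an acetal carbon and near the withdrawing carbamate nitrogen, though the ring substituent and the isopropyl groups added some shielding. H3 was judged the decisive helper: hydrogen-bonded to O6 throughout the transfer, it let charge build on oxygen beside a proton donor and a cation, which pointed to a low barrier. Charge separation in the gas phase still seemed costly, and the first minimum probably already enjoyed a hydrogen-bonded encounter, so the ion pair was placed slightly above the start. The forecaster then reasoned that a mildly endothermic step implied a somewhat late saddle point, with Fe4-H4b stretched and H4b well on its way to C2.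

OrbMol v2 was fitted to ωB97M-V/def2-TZVPD; a small network trained at that level on like steps corrected the electronic energies. The complex was taken as a singlet throughout, and the electronic energies contain no zero-point energy, while a hydrogen moves in this step. Energies are gas-phase electronic energy, counted from the starting form. From the first minimum the path crosses a saddle point 8.1 kcal/mol above the start. The barrier starts from a single conformer and arrangement of the partners, and a lower one is not ruled out. The guess for the barrier, 10.0 kcal/mol, ended up 1.9 kcal/mol too high. The end lies 1.1 kcal/mol below the start, and the second minimum then needs 9.2 kcal/mol for the reverse step. For the end minus the start the guess was 4.0 kcal/mol, 5.1 kcal/mol too high. The step ends at an ion pair, in which O6 is held by H3 on N3, and at the end H4b still bridges to Fe4, though the drawing shows no bond.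

C2-H4b is 1.72 Å at the transition state, and at the transition state Fe4-H4b stands at 1.70 Å. The forecast of 1.62 Å for C2-H4b in the transition structure was 0.10 Å too short, whereas for Fe4-H4b at the saddle point the guess, 1.70 Å, equals what was computed. N3-H3 reads 1.03 Å in the transition structure, and at the transition state O6···H3 measures 1.79 Å. At the transition state O6-C2 measures 1.24 Å. On the pincer, Fe4-N3 reads 2.08 Å in the transition structure, and Fe4-P1 is 2.23 Å at the transition state. Fe4-P7 is 2.22 Å at the transition state, and Fe4-H4a measures 1.53 Å in the transition state. No bond lengths are given for the start and the end, as too few were checked.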